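`[CH2:9]=[NH+:1][CH2-:8].C[C:7](Oc1ccccc1)=[CH2:3]`

Two bonds have to be made in this step, C9-C3 and C8-C7, and the reaction as drawn is `[CH2:9]=[NH+:1][CH2-:8].C[C:7](Oc1ccccc1)=[CH2:3]>>C[C@@:7]1(Oc2ccccc2)[CH2:8][NH:1][CH2:9][CH2:3]1`. C9-N1 drops to a single bond, and C3-C7 drops to a single bond.

Start with the two partners, atom by atom. One partner, `[CH2:9]=[NH+:1][CH2-:8]`, is a chain of three heavy atoms: C9 is double-bonded to N1, N1 carries a hydrogen and the formal plus charge, and C8 on the other side of N1 carries the formal minus charge. The other partner, `C[C:7](Oc1ccccc1)=[CH2:3]`, has its double bond between C3 and C7. C3 is a plain methylene end, while C7 carries a methyl group and a phenoxy group and has no hydrogen of its own.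

Now read the labels across the arrow. C9 joins C3 and C8 joins C7, so the two ends of the three-atom chain close onto the two ends of the double bond. In `C[C@@:7]1(Oc2ccccc2)[CH2:8][NH:1][CH2:9][CH2:3]1` the ring runs C7, C8, N1, C9, C3 and back to C7: five atoms, all joined by single bonds. N1 keeps its hydrogen, the formal charges are gone, and C7 holds both the methyl and the phenoxy group. Every atom on the left turns up on the right, with no by-product to clear away.

The step drawn here, read from left to right, is a 1,3-dipolar cycloaddition of an azomethine ylide to an alkene.

C9, C3, C8 and C7 are the atoms to watch, and the methyl group on C7 is the reference for calling the shape of the transition state exo. Unless something else is named, an energy here is an electronic energy at B3LYP-D3(BJ)/def2-SVP in the gas phase and a barrier is counted from the complex of the two partners. The charges are IAO charges and the bond orders are of Wiberg's kind, in the IAO basis. The path runs in one stage.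

Three things are open for anyone planning this step: the place of the transition state on the path, the height of the barrier, and how far the bond changes have come at the top.

Where on the path does the transition state lie? The transition state is reached at 43% of the stretch of the path in which the bonds change. The atoms to look at there are C9, C3, C8 and C7: at 43% of the stretch of the path in which the bonds change, the electronic energy at B3LYP-D3(BJ)/def2-SVP in the gas phase is 9.7 kcal/mol above the complex of the two partners, with C9-C3 at 2.53 Å (bond order 0.24), C8-C7 at 2.41 Å (0.24).

How high is the barrier for this step? The calculation gives a barrier that comes to 9.7 kcal/mol above the complex of the two partners, in electronic energy at B3LYP-D3(BJ)/def2-SVP in the gas phase. Right beside it stands a barrier that comes to 9.2 kcal/mol above the complex of the two partners, in electronic energy at ωB97M-V/def2-TZVP//B3LYP-D3(BJ)/def2-SVP in the gas phase.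

How far have the bond changes come at the transition state? Judged by how far the bond changes have come at the transition state, 25% on average (under 40% early, over 60% late), the transition state is early; the per cent of the stretch says where it lies on the way, which is another measure.

Now look at C9-C3 and C8-C7 again: at 98% of the stretch of the path in which the bonds change, the electronic energy at B3LYP-D3(BJ)/def2-SVP in the gas phase is 40.3 kcal/mol below the complex of the two partners, with C9-C3 at 1.78 Å (bond order 0.92), C8-C7 at 1.67 Å (0.91).

The path goes on beyond the point at 98% of that stretch: the energy there is still 14.1 kcal/mol above the minimum at the product end of the path. The step has a reaction energy of -54.4 kcal/mol between the minima at the two ends of the path, in electronic energy at B3LYP-D3(BJ)/def2-SVP in the gas phase. For steps of this kind the more reliable ωB97M-V/def2-TZVP puts the reaction energy about 9 kcal/mol lower than B3LYP-D3(BJ)/def2-SVP does, which would make it about -63 kcal/mol for this step.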